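Which bonds have to be made and broken in `FC(F)(F)c1cccc(C[C:8]#[CH:9])c1.C1CO[BH:5]O1>>FC(F)(F)c1cccc(C/[CH:8]=[CH:9]/[B:5]2OCCO2)c1`, and what barrier does the calculation give for this step?

Two bonds have to be made, C9-B5 and C8-H5, and one has to be broken, B5-H5. The step drawn here, read from left to right, is a hydroboration of an alkyne by a free monomeric borane, boron and hydrogen adding to one side over four centres.

Take the two molecules in turn. The alkyne is built on a benzene ring that carries two groups in a meta relation: a trifluoromethyl group and a methylene carbon. That methylene carbon is bonded to C8, and C8 is joined by a triple bond to C9. C9 stands at the end of the chain and carries one hydrogen, whereas C8 carries none: its neighbours are the methylene carbon and C9.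

The borane is a five-membered ring of one boron, two oxygens and two methylene carbons. Its boron, B5, is bonded to both ring oxygens and carries H5 as its third substituent.

What is new in the product is an alkene: C9-C8, a triple bond in the alkyne, is a double bond there. C9 bears the boron ring and its own hydrogen, C8 bears the former H5 and the methylene group, and the boron ring and the methylene group are drawn trans across that double bond.

On geometries from B3LYP-D3(BJ)/def2-SVP throughout: electronic energies in the gas phase, with barriers from the separated molecules. Between B3LYP-D3(BJ)/def2-SVP and B3LYP-D3(BJ)/def2-TZVP this step's barrier moves by +5.0 kcal/mol: from 30.3 kcal/mol to 35.3 kcal/mol. For that change the class's median is +4.9 kcal/mol over 126 steps computed alike; eight of ten lie between +3.5 kcal/mol and +6.2 kcal/mol; this step lies inside that span. For a next step computed alike, put the B3LYP-D3(BJ)/def2-TZVP barrier at the B3LYP-D3(BJ)/def2-SVP barrier plus the class's median, allowance 1.4 kcal/mol: eight of ten or more of the counted steps lay inside. This step's own barriers, 30.3 kcal/mol at B3LYP-D3(BJ)/def2-SVP and 35.3 kcal/mol at B3LYP-D3(BJ)/def2-TZVP, differ by 5.0 kcal/mol; the sum with the median, 35.2 kcal/mol, is 0.1 kcal/mol off, within the allowance. This step belongs to the 126 steps counted.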